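On seeing `C[C@]1([C@H](c2ccc(Cl)cc2)[OH:5])OC(=S)N(c2ccc(F)c(Cl)c2)C1=O.CC(C)[C:1](=O)[n+:3]1ccc(N2CCCC2)cc1.CC(C)C(=O)[O-:7]>>CC(C)[C:1](=O)[O:5][C@@H](c1ccc(Cl)cc1)[C@@]1(C)OC(=S)N(c2ccc(F)c(Cl)c2)C1=O.CC(C)C(=O)[OH:7].c1c[n:3]ccc1N1CCCC1`, the forecaster thought of O5 attacking the activated carbon C1 while the isobutyrate took H5 through O7. The step is an acyl transfer from an acyl pyridinium ion to an alcohol, with a carboxylate taking the proton. The forecaster was shown the drawings, the changing bonds, the method and what was asked, and no number.

On the left stand three species: the substrate, with its hydroxyl group on the carbon that bears the chlorophenyl ring; the isobutyryl pyrrolidinopyridinium, with the positive ring nitrogen N3 bonded to the carbonyl carbon C1; and the isobutyrate, with its negative oxygen O7. On the right stand the ester, isobutyric acid and the neutral pyridine that carries the pyrrolidine ring.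

In the gas phase the forecaster pictured the reactants as a tight ion pair. It expected the isobutyrate to sit against the hydroxyl group and close to the positive ring. The forecaster reasoned that pulling this pair into the required geometry should cost some energy, and that partly losing the contact between carboxylate and ring should add to that cost. C1 should be strongly electrophilic, although the pyrrolidino donor should temper this. The isobutyryl branch and the neighbouring quaternary ring carbon should both hinder approach. The forecaster judged the alcohol a weaker nucleophile on account of the electron-poor heterocycle and the chlorophenyl group. It thought the same groups would help the proton transfer by making the hydroxyl more acidic. The forecaster concluded that the highest point should be the concerted addition with proton transfer, heading toward a tetrahedral arrangement. The forecaster judged the size of the barrier from these costs.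

The forecaster reasoned that a cation and an anion collapsing into neutral products should make the step strongly downhill. It inferred that the transition state should be early to moderate for carbon-oxygen bond formation. It expected O5-C1 at that point to be well longer than a normal single bond. The forecaster argued that a carboxylate should be a modest base toward an alcohol. It expected H5 to move only once O5 had begun bonding to C1. It expected H5 to sit stretched from O5 but nearer to O5 than to O7.

Both energies and geometries were obtained with OrbMol v2 (a neural network potential). The potential approximates ωB97M-V/def2-TZVPD. Electronic energies were corrected by a small network trained on similar steps at the potential's target DFT level. Gas-phase electronic energy is meant, counted from the minimum on the reactant side; in that minimum the molecules lie together as a single complex.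

How high is the step? The climb comes out as a barrier of 10.5 kcal/mol. The blind forecast of 10.0 kcal/mol for the barrier lay 0.5 kcal/mol too low. The start is one located arrangement of the partners, in one conformer, which need not be the lowest.

GFN2-xTB gave the bond orders, of Wiberg's kind.

Take the bond that must break at the ring nitrogen. The calculation returns a C1-N3 distance of 1.45 Å in the path's first minimum. Next comes C1-N3 at 1.53 Å in the transition state, with a C1-N3 bond order of 0.83.

Now the new bond on the alcohol oxygen. The ester carries O5-C1 at 1.35 Å in the path's last minimum. Beside it stands an O5-C1 bond order of 0.30 at the transition state. The same geometry has O5-C1 of length 2.01 Å in the transition state. The forecast of 1.80 Å for O5-C1 lay 0.21 Å too short.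

The proton's new partner comes next. The isobutyric acid has H5-O7 at 0.99 Å in the path's last minimum. Beside it stands H5-O7 at 1.03 Å at the saddle, with an H5-O7 bond order of 0.71.

Last comes the bond that the proton leaves. The alcohol has O5-H5 measuring 1.01 Å at the path's reactant end. Across from it stands an O5-H5 bond order of 0.13 at the transition state. That geometry also has an O5-H5 distance of 1.52 Å in the transition structure, and the forecast of 1.15 Å for O5-H5 came out 0.37 Å too short. The electronic energies include no zero-point energy, and a hydrogen moves in this step. A hydrogen bond that is not drawn joins the former H5 to a carbonyl oxygen (one bond from C1) at the end. The path ends with the pyridine off the carbon, and a shallow adduct in between cannot be ruled out at the reference level.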